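The oxazol-2-yl member: `CC(=O)[N-:5][N+:3](C)=[CH2:7].c1coc(C[C:2]#[CH:4])n1>>CC(=O)[N:5]1[N:3](C)[CH2:7][C:2](Cc2ncco2)=[CH:4]1`. The trifluoromethyl member: `CC(=O)[N-:5][N+:3](C)=[CH2:7].FC(F)(F)C[C:2]#[CH:4]>>CC(=O)[N:5]1[N:3](C)[CH2:7][C:2](CC(F)(F)F)=[CH:4]1`. Read from left to right, both reactions drawn here are of one class: each is a 1,3-dipolar cycloaddition of an azomethine imine to an alkyne.

Both reactions start from one and the same azomethine imine, `CC(=O)[N-:5][N+:3](C)=[CH2:7]`. Its methylene carbon C7 is double-bonded to N3, which carries a methyl group and the formal positive charge; N3 is bonded to N5, which carries an acetyl group and the formal negative charge. The partner in each reaction is a terminal alkyne with the triple bond C2-C4, in which C4 bears a hydrogen atom and C2 bears a methylene group. Two bonds form in both reactions, C7-C2 and N5-C4, which join the carbon end of the azomethine imine to the internal alkyne carbon and its nitrogen end to the terminal one. As drawn, C7-N3 drops to a single bond and C2-C4 drops to a double bond.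

The one change lies on the methylene group attached to C2. In the oxazol-2-yl member this methylene carries an oxazole ring, bonded through the ring carbon that lies between its oxygen and nitrogen atoms; in the trifluoromethyl member it carries a carbon with three fluorine atoms. The changed group stands on no reacting atom: one methylene carbon separates it from C2.

Each product is a five-membered ring with two adjacent nitrogen atoms. The ring runs through N5, N3, C7, C2 and C4; the acetyl group stays on N5, the methyl group stays on N3, and C2 keeps its substituted methylene.

The geometries come from B3LYP-D3(BJ)/def2-SVP for both kinds of energy, the harmonic frequencies from the same level; two barriers that lie 1.0 kcal/mol or less apart count as too close to call; every barrier below is computed at B3LYP-D3(BJ)/def2-SVP in the gas phase; the two barriers have the same kind of zero: the separated molecules; for the free energies every molecule counts as an ideal gas at 1 atm and 298.15 K; at the saddle point the two molecules move as one: of two molecules' translation and rotation only one molecule's is left, and the free energy counts that loss where the electronic energy does not. For the oxazol-2-yl member the barrier in electronic energy is 5.3 kcal/mol, for the trifluoromethyl member it is 6.6 kcal/mol; the gap is 1.3 kcal/mol, and the lower barrier is the oxazol-2-yl member's. In free energy the calculation gives 19.6 kcal/mol for the oxazol-2-yl member and 20.6 kcal/mol for the trifluoromethyl member, a gap of 1.0 kcal/mol: too close to call. With the change of the kind of energy the oxazol-2-yl member's barrier moves by +14.3 kcal/mol and the trifluoromethyl member's by +14.0 kcal/mol; the gap between the two, counted as the trifluoromethyl member's barrier less the oxazol-2-yl member's, changes from +1.3 kcal/mol to +1.0 kcal/mol, by 0.3 kcal/mol. Taking the counted pairs of the class together, 150 pairs of 171 reactions, barriers move by 13.8 kcal/mol in the median, gaps by 0.6 kcal/mol, each taken without its sign; in eight of ten pairs the gap moves by 1.0 kcal/mol at most; of the 104 pairs with a called gap in electronic energy the order is the same in free energy for 91, the other way round for none and too close to call for 13; the class's count takes in this pair too. As for a further pair of this class, the gap in electronic energy carries over to free energy as it is, within 1.0 kcal/mol in eight cases of ten; the barriers themselves move at least twice as far: 13.8 kcal/mol in the median against 0.6 kcal/mol; what is counted is what the change of the kind of energy does to a pair's gap, not the error of the harmonic treatment. The gap of this pair moves by 0.3 kcal/mol, which lies within the 1.0 kcal/mol that covers eight cases of ten; the order of the two is called in electronic energy and too close to call in free energy.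

How often such an estimate holds was counted on some computed cases of the class; for further cases it may hold less often.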